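`[N-:6]=[N+:8]=[O:5].O=C(Oc1ccccc1)[CH:1]=[CH2:3]`

Bonds to make: O5-C1 forms and N6-C3 forms. Nothing is cut outright as drawn. C1-C3 drops to a single bond, and the drawn double bond O5-N8 drops to a single bond as well. N6-N8 is drawn double on both sides, so I leave it alone here.

The three-atom partner is `[N-:6]=[N+:8]=[O:5]`, with O5 and N6 as its two ends and N8 in the middle. The other partner is `O=C(Oc1ccccc1)[CH:1]=[CH2:3]`: C1 carries the phenyl ester group, C3 is the methylene end. So the oxygen end goes to the carbon next to the ester, and the nitrogen end goes to the methylene carbon. The product is `O=C(Oc1ccccc1)[C@@H:1]1[O:5][N:8]=[N:6][CH2:3]1`, a five-membered ring as drawn, with one stereocentre at C1. At the saddle point the reacting atoms form a ring of five atoms, and the calculation has the ester carbonyl group as s-cis to the reacting double bond.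

Note on how the energies were obtained: the saddle point and the minima on both sides were optimised at B3LYP-D3(BJ)/def2-SVP, and all other levels are single points on those geometries. Convention for these notes: unless something else is named, an energy here is an electronic energy at B3LYP-D3(BJ)/def2-SVP in the gas phase, and a barrier is counted from the separated molecules.

Questions to keep in mind. How high is the barrier at the geometry's own level? What does each other level give for this same saddle point, and which way is each shift? What happens to the reaction energy alongside?

Starting point: the optimisation level yields a barrier in electronic energy above the separated molecules at B3LYP-D3(BJ)/def2-SVP in the gas phase that comes to 23.3 kcal/mol. The accompanying number for the whole step is a reaction energy of -3.3 kcal/mol in electronic energy between the separate, relaxed molecules of the two sides at B3LYP-D3(BJ)/def2-SVP in the gas phase.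

Next, the level with the related name. Here I get a barrier in electronic energy above the separated molecules at B3LYP/6-31G(d)//B3LYP-D3(BJ)/def2-SVP in the gas phase that comes to 25.2 kcal/mol. As for the shift, going from B3LYP-D3(BJ)/def2-SVP to B3LYP/6-31G(d)//B3LYP-D3(BJ)/def2-SVP, in electronic energy in the gas phase, raises the barrier, counted from the separated molecules, by 1.9 kcal/mol. The step itself comes with a reaction energy of -4.6 kcal/mol in electronic energy between the separate, relaxed molecules of the two sides at B3LYP/6-31G(d)//B3LYP-D3(BJ)/def2-SVP in the gas phase.

Then the second level with that same basis set. On the same geometries, this one comes out with a barrier in electronic energy above the separated molecules at M06-2X/6-31G(d)//B3LYP-D3(BJ)/def2-SVP in the gas phase that comes to 25.5 kcal/mol. Against the starting point, going from B3LYP-D3(BJ)/def2-SVP to M06-2X/6-31G(d)//B3LYP-D3(BJ)/def2-SVP, in electronic energy in the gas phase, raises the barrier, counted from the separated molecules, by 2.2 kcal/mol. For the product side, the result is a reaction energy of -13.7 kcal/mol in electronic energy between the separate, relaxed molecules of the two sides at M06-2X/6-31G(d)//B3LYP-D3(BJ)/def2-SVP in the gas phase.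

Now the remaining pair, one basis set after the other. With the basis set of the geometry, the calculation finds a barrier in electronic energy above the separated molecules at ωB97X-D/def2-SVP//B3LYP-D3(BJ)/def2-SVP in the gas phase that comes to 27.4 kcal/mol. In terms of shift, going from B3LYP-D3(BJ)/def2-SVP to ωB97X-D/def2-SVP//B3LYP-D3(BJ)/def2-SVP, in electronic energy in the gas phase, raises the barrier, counted from the separated molecules, by 4.2 kcal/mol. Its companion is a reaction energy of -7.3 kcal/mol in electronic energy between the separate, relaxed molecules of the two sides at ωB97X-D/def2-SVP//B3LYP-D3(BJ)/def2-SVP in the gas phase.

Finally the other basis set, which leaves a barrier in electronic energy above the separated molecules at ωB97X-D/def2-TZVP//B3LYP-D3(BJ)/def2-SVP in the gas phase that comes to 30.2 kcal/mol. The step is assigned a reaction energy of -4.7 kcal/mol in electronic energy between the separate, relaxed molecules of the two sides at ωB97X-D/def2-TZVP//B3LYP-D3(BJ)/def2-SVP in the gas phase. Measured from where I started, going from B3LYP-D3(BJ)/def2-SVP to ωB97X-D/def2-TZVP//B3LYP-D3(BJ)/def2-SVP, in electronic energy in the gas phase, raises the barrier, counted from the separated molecules, by 6.9 kcal/mol.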